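`CC(C)/[CH:1]=[S+:5]/[O-:3].C/[CH:9]=[CH:2]/OC(F)(F)F`

C1 of `CC(C)/[CH:1]=[S+:5]/[O-:3]` carries an isopropyl group and is doubly bonded to S5, which bears the terminal oxygen O3. In `C/[CH:9]=[CH:2]/OC(F)(F)F` the double bond joins C9, with its methyl group, to C2, with its trifluoromethoxy group. The step as drawn is `CC(C)/[CH:1]=[S+:5]/[O-:3].C/[CH:9]=[CH:2]/OC(F)(F)F>>CC(C)[C@@H:1]1[S:5][O:3][C@@H:9](C)[C@@H:2]1OC(F)(F)F`. As drawn, from left to right, this step is a 1,3-dipolar cycloaddition of a sulfine (a thiocarbonyl oxide) to an alkene. C1-C2 and O3-C9 form, and the product holds a five-membered ring of C1, S5, O3, C9 and C2. The forecaster thought the trifluoromethoxy group only a weak pi donor. It reasoned that this group would still polarise the double bond and leave C9 as the more electron-rich end. O3 should act as the nucleophilic end of the dipole, and C1 should carry some electrophilic character. The forecaster judged the dipole reactive and the alkene mildly activated, and it concluded that the barrier would stay above those of the most polarised pairings. The forecaster reasoned that two new single bonds would replace the carbon-carbon pi bond and the weak pi bonding of the dipole. It expected the loss of the dipole's delocalisation to cost little. The weak sulfur-oxygen single bond and the ring should limit the gain. The forecaster concluded that the step would be clearly exothermic.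

Barriers are counted from the separated molecules; unless something else is named they are given in electronic energy, in the gas phase, at ωB97M-V/def2-TZVP//B3LYP-D3(BJ)/def2-SVP. The climb to the saddle point is a barrier of 19.4 kcal/mol in electronic energy above the separated molecules at ωB97M-V/def2-TZVP//B3LYP-D3(BJ)/def2-SVP in the gas phase. The blind forecast of 14.5 kcal/mol for the barrier in electronic energy above the separated molecules at ωB97M-V/def2-TZVP//B3LYP-D3(BJ)/def2-SVP in the gas phase lies 4.9 kcal/mol under the calculated value. Zero-point energy is the vibrational energy that a molecule keeps even at absolute zero. With this term the climb comes to a barrier of 20.6 kcal/mol in electronic energy with zero-point energy above the separated molecules at ωB97M-V/def2-TZVP//B3LYP-D3(BJ)/def2-SVP in the gas phase. The next kind of energy is enthalpy, with a barrier of 20.0 kcal/mol in enthalpy above the separated molecules at ωB97M-V/def2-TZVP//B3LYP-D3(BJ)/def2-SVP in the gas phase. Free energy brings a barrier of 34.3 kcal/mol in free energy (harmonic, 1 atm) above the separated molecules at ωB97M-V/def2-TZVP//B3LYP-D3(BJ)/def2-SVP in the gas phase. The treatment of the low modes after Grimme gives a barrier of 35.1 kcal/mol in free energy (low modes after Grimme, 1 atm) above the separated molecules at ωB97M-V/def2-TZVP//B3LYP-D3(BJ)/def2-SVP in the gas phase. A change of standard state then gives a barrier of 33.2 kcal/mol in free energy (low modes after Grimme, 1 M) above the separated molecules at ωB97M-V/def2-TZVP//B3LYP-D3(BJ)/def2-SVP in the gas phase. The harmonic treatment under that standard state gives a barrier of 32.4 kcal/mol in free energy (harmonic, 1 M) above the separated molecules at ωB97M-V/def2-TZVP//B3LYP-D3(BJ)/def2-SVP in the gas phase.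

The count can also start at the complex of the two partners, the minimum at the reactant end of the path. From there the climb comes to a barrier of 24.4 kcal/mol in electronic energy above the complex of the two partners at ωB97M-V/def2-TZVP//B3LYP-D3(BJ)/def2-SVP in the gas phase. The enthalpy counterpart is a barrier of 23.8 kcal/mol in enthalpy above the complex of the two partners at ωB97M-V/def2-TZVP//B3LYP-D3(BJ)/def2-SVP in the gas phase. The free-energy counterpart is a barrier of 26.7 kcal/mol in free energy (low modes after Grimme, 1 M) above the complex of the two partners at ωB97M-V/def2-TZVP//B3LYP-D3(BJ)/def2-SVP in the gas phase.

The path closes with a reaction energy in electronic energy between the minima at the two ends of the path at ωB97M-V/def2-TZVP//B3LYP-D3(BJ)/def2-SVP in the gas phase that comes to -32.0 kcal/mol. The same two minima show a reaction energy in electronic energy between the minima at the two ends of the path at B3LYP-D3(BJ)/def2-SVP in the gas phase that comes to -37.3 kcal/mol. The two sides show a reaction energy in electronic energy between the separate, relaxed molecules of the two sides at ωB97M-V/def2-TZVP//B3LYP-D3(BJ)/def2-SVP in the gas phase that comes to -37.0 kcal/mol. The blind forecast of -31.0 kcal/mol for the reaction energy in electronic energy between the separate, relaxed molecules of the two sides at ωB97M-V/def2-TZVP//B3LYP-D3(BJ)/def2-SVP in the gas phase lies 6.0 kcal/mol over the calculated value.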